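`[Cl:7][C:6][Cl:4].N#CC[C:5]#[CH:8]`

Two chlorine atoms, Cl7 and Cl4, sit on C6, the lone carbon atom of the carbene `[Cl:7][C:6][Cl:4]`; as drawn, C6 has these two neighbours and nothing else. The other molecule, `N#CC[C:5]#[CH:8]`, is a short chain with a triple bond at each end. At one end stand C5 and C8, the two alkyne carbons, and at the other stands the cyano group. The two alkyne carbons differ in what they carry: C8 bears a hydrogen atom, while C5 bears a methylene group, and that methylene group links C5 to the cyano group. The reacting atoms therefore have chlorine on the carbene side, and hydrogen and carbon on the alkyne side. The step as drawn is `[Cl:7][C:6][Cl:4].N#CC[C:5]#[CH:8]>>N#CC[C:5]1=[CH:8][C@@:6]1([Cl:7])[Cl:4]`. As drawn, from left to right, this step is an addition of a singlet carbene to an alkyne (a cyclopropene forms). Two bonds form in this step, C6-C8 and C6-C5, and both run from the one carbene carbon to the two ends of the alkyne unit. C8-C5 drops to a double bond. The methylene carbon and the cyano group lie outside the reacting atoms, and the carbon-nitrogen triple bond is drawn alike on both sides of the arrow. Every atom of the two reactants appears in the product. New in the product is a three-membered ring of carbon atoms that holds a double bond: C6 now bears two chlorine atoms and two ring carbons, C5 bears the methylene group, and C8 bears its hydrogen atom. The geometries come from B3LYP-D3(BJ)/def2-SVP; the barriers, electronic energies in the gas phase, count from the complex of the two partners. The barriers here count from the complex to which the two molecules first bind: at B3LYP-D3(BJ)/def2-SVP it lies 5.1 kcal/mol below them, and from them the barrier would read -1.3 kcal/mol, a negative number. Keep basis-set superposition in mind: with a double-zeta basis, partners that sit close use each other's basis functions, so the complex and the saddle point both come out a few kcal/mol too low relative to the separated molecules. This step's barrier reads 3.8 kcal/mol at B3LYP-D3(BJ)/def2-SVP and 4.4 kcal/mol at B3LYP-D3(BJ)/def2-TZVP, a move by +0.6 kcal/mol. For that change the class's median is +0.6 kcal/mol over 111 steps computed alike; eight of ten lie between 0.0 kcal/mol and +1.1 kcal/mol; this step lies inside that span. What to allow for on a next step of this class computed alike: 0.6 kcal/mol around the barrier at B3LYP-D3(BJ)/def2-SVP with the class's median added, as in eight of ten or more of these steps. On this step itself 3.8 kcal/mol with the median added gives 4.4 kcal/mol, 0.0 kcal/mol from the 4.4 kcal/mol at B3LYP-D3(BJ)/def2-TZVP: within that allowance; taken as it is, the barrier at B3LYP-D3(BJ)/def2-SVP misses that at B3LYP-D3(BJ)/def2-TZVP by 0.6 kcal/mol; this step is one of the 111 steps counted.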